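The reaction as drawn, `[H]/[N:1]=[C:8](\CO)[CH:2](C)[NH2:3]>>[H]/[N:3]=[C:2](\C)[CH:8](CO)[NH2:1]`, takes place on a chain of four heavy atoms: N1, C8, C2 and N3. C8 carries a hydroxymethyl group and is doubly bonded to N1, which bears one hydrogen. Its neighbour C2 carries a methyl group, the hydrogen H2 and the amino nitrogen N3, and H3 is one of the two hydrogens on N3. Neither structure carries a formal charge. Comparing the two sides, H2 moves from C2 to C8 and H3 moves from N3 to N1. So C8-H2 and N1-H3 form, while C2-H2 and N3-H3 break. C2-N3 rises to a double bond and C8-N1 drops to a single bond. The carbon-carbon bond between C2 and C8 stays in place, the methyl group remains on C2, and the hydroxymethyl group remains on C8. The two nitrogens exchange roles: N3 becomes the doubly bonded nitrogen and N1 the amino nitrogen. At the transition state, the reacting atoms form a ring of six atoms.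

For the path that runs between these two structures, unless something else is named, an energy here is an electronic energy at B3LYP-D3(BJ)/def2-SVP in the gas phase, and a barrier is counted from the minimum at the reactant end of the path. In the same way, by bond order is meant the Wiberg bond order in the IAO basis, by charge the IAO charge.

Where does the transition state lie? The transition state comes at 39% of the stretch of the path in which the bonds change. For the bonds of H2 to C2 and C8, and of H3 to N3 and N1, 39% into the stretch of the path in which the bonds change, the electronic energy at B3LYP-D3(BJ)/def2-SVP in the gas phase stands at 42.7 kcal/mol above the minimum at the reactant end of the path; C8-H2 is 1.32 Å long (bond order 0.50), N1-H3 is 1.88 Å long (0.11), C2-H2 is 1.59 Å long (0.29), N3-H3 is 1.04 Å long (0.78).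

How high is the barrier? The calculation gives a 42.7 kcal/mol barrier in electronic energy above the minimum at the reactant end of the path at B3LYP-D3(BJ)/def2-SVP in the gas phase. Beside it stands a 45.5 kcal/mol barrier in electronic energy above the minimum at the reactant end of the path at ωB97M-V/def2-TZVP//B3LYP-D3(BJ)/def2-SVP in the gas phase.

At what stage does each bond to H2 reach its midpoint? C2-H2 reaches half of its change at 28% of the stretch of the path in which the bonds change, and C8-H2 reaches half of its change at 37% of that stretch.

And the two bonds to H3? N3-H3 reaches half of its change at 77% of that stretch, and N1-H3 reaches half of its change at 78% of that stretch.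

Do the bonds to the two hydrogens change together or one after the other? Along the path C2-H2 changes before N1-H3, and along the path C8-H2 changes before N3-H3.

At N1 and H3, the atoms to look at next, 97% into the stretch of the path in which the bonds change, the electronic energy at B3LYP-D3(BJ)/def2-SVP in the gas phase stands at 2.3 kcal/mol above the minimum at the reactant end of the path; C8-H2 is 1.12 Å long (bond order 0.88), N1-H3 is 1.04 Å long (0.79), C2-H2 is 2.02 Å long (0.01), N3-H3 is 1.66 Å long (0.13).

The point at 97% of that stretch is not the path's end: its energy stands 11.5 kcal/mol above the minimum at the product end of the path. The calculation puts down a reaction energy in electronic energy between the minima at the two ends of the path at B3LYP-D3(BJ)/def2-SVP in the gas phase that comes to -9.2 kcal/mol.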